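Let us start with what is drawn: `C/[CH:5]=[CH:4]/[CH2:8][O:7]/[CH:1]=[CH:2]/N1CCCC1`. An oxygen, O7, links an allyl piece, C8, C4 and C5, to a vinyl piece, C1 and C2. C5 bears a methyl group, and C2 bears the nitrogen of a pyrrolidine ring. The product is `C[C@H:5]([CH:4]=[CH2:8])[C@@H:2](N1CCCC1)[CH:1]=[O:7]`. C2-C5 forms and O7-C8 breaks. C1-O7 rises to a double bond, and so the aldehyde appears. C8-C4 rises to a double bond, while C2-C1 drops to a single bond and C4-C5 drops to a single bond. In the calculation the reacting atoms form a ring of six at the saddle point, in a boat shape.

What would one say from the structures alone? The forecaster reasoned that the lone pair of the amino nitrogen feeds into the vinyl double bond, and it reasoned that this should bring the barrier below that of an unsubstituted parent. The methyl group was expected to add contact with the amino group in the boat. The forecaster thought that a boat should cost more than a chair, and that this penalty should be added on top. For the reaction energy, the forecaster argued that making a carbonyl group and trading a carbon-oxygen single bond for a carbon-carbon one should release energy. It reasoned that the conjugation of the amino group would be given up in the product, so that the driving force should be trimmed.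

Now we need a convention: what follows is electronic energy at ωB97M-V/def2-TZVP on geometries from B3LYP-D3(BJ)/def2-SVP in the gas phase wherever nothing else is named, with each barrier counted from the reactant at its lowest located minimum. For the height of the saddle point, the blind forecast of 25.0 kcal/mol for the barrier in electronic energy above the reactant at its lowest located minimum at ωB97M-V/def2-TZVP//B3LYP-D3(BJ)/def2-SVP in the gas phase was 5.7 kcal/mol too low. On the energy of the two sides, the blind forecast of -18.0 kcal/mol for the reaction energy in electronic energy between the separate, relaxed molecules of the two sides at ωB97M-V/def2-TZVP//B3LYP-D3(BJ)/def2-SVP in the gas phase was 2.5 kcal/mol too low.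

Next we ask from where we count. Starting at the end of the path itself, we get a barrier in electronic energy above the minimum at the reactant end of the path at ωB97M-V/def2-TZVP//B3LYP-D3(BJ)/def2-SVP in the gas phase that comes to 30.8 kcal/mol.

Then we keep the geometries and change the level: with the saddle point and the minima on both sides kept as optimised at B3LYP-D3(BJ)/def2-SVP, the barrier in electronic energy above the reactant at its lowest located minimum in the gas phase comes to 21.8 kcal/mol at B3LYP-D3(BJ)/def2-SVP, 20.3 kcal/mol at B3LYP-D3(BJ)/6-31G(d), 19.7 kcal/mol at B3LYP-D3(BJ)/def2-TZVP, 28.9 kcal/mol at ωB97X-D/def2-TZVP and 30.7 kcal/mol at ωB97M-V/def2-TZVP. Taking one of these as a shift, set against B3LYP-D3(BJ)/def2-SVP, ωB97X-D/def2-TZVP//B3LYP-D3(BJ)/def2-SVP raises the barrier, counted from the reactant at its lowest located minimum, by 7.1 kcal/mol, both in electronic energy in the gas phase. With the same functional and another basis, set against B3LYP-D3(BJ)/def2-SVP, B3LYP-D3(BJ)/def2-TZVP//B3LYP-D3(BJ)/def2-SVP lowers the barrier, counted from the reactant at its lowest located minimum, by 2.0 kcal/mol, both in electronic energy in the gas phase.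

The medium comes at the end of our list. For acetonitrile, going from the gas phase to the SMD (solvation model based on density) continuum model of acetonitrile at B3LYP-D3(BJ)/def2-SVP, in electronic energy, lowers the barrier, counted from the reactant at its lowest located minimum, by 1.8 kcal/mol. For toluene, going from the gas phase to the SMD (solvation model based on density) continuum model of toluene at B3LYP-D3(BJ)/def2-SVP, in electronic energy, moves the barrier, counted from the reactant at its lowest located minimum, by 0.8 kcal/mol, which counts as about the same.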